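`C[C:3]#[N+:8][C-:5](C)C.C[C:9](C)=[N:6]C(F)(F)F`

C3-C9 and C5-N6 are the two bonds to make in `C[C:3]#[N+:8][C-:5](C)C.C[C:9](C)=[N:6]C(F)(F)F>>C[C:3]1=[N:8][C:5](C)(C)[N:6](C(F)(F)F)[C:9]1(C)C`. As drawn, from left to right, this step is a 1,3-dipolar cycloaddition of a nitrile ylide to an imine. Partner A is `C[C:3]#[N+:8][C-:5](C)C`, which bears C3, C5 and N8, and partner B is `C[C:9](C)=[N:6]C(F)(F)F`, which bears N6 and C9. The drawing shows no bond that breaks, C3-N8 drops from a triple to a double bond, and C9-N6 drops to a single bond. The product is a five-membered ring.

Which groups stand at the reacting atoms? C3 carries one methyl group, C5 carries two, and both of these carbons are joined to N8. On the other molecule, C9 carries two methyl groups and N6 carries the trifluoromethyl group. Several things remain open. Do the two new bonds grow in step, or does one of them run ahead? Which partner gives electrons? What does it cost to bend each partner into shape? How high is the barrier, and where does the step end?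

Start with the distances. The saddle point shows 2.29 Å for C3-C9 and 2.89 Å for C5-N6 at the transition state. The product has C3-C9 at 1.53 Å at the product end of the path and C5-N6 at 1.50 Å.

Lengths call for a second measure. The charges are IAO charges and the bond orders are of Wiberg's kind, in the IAO basis, at B3LYP-D3(BJ)/def2-SVP. On that measure, the saddle point has C3-C9 with a bond order of 0.26 at the transition state and C5-N6 with a bond order of 0.06. Among the bonds already present, the optimised structure has C9-N6 with a bond order of 1.56 and N8-C5 with a bond order of 1.58. C3-C9 is further along than C5-N6 at the transition state. In figures, C3-C9 has made 24% of its change in bond order at the transition state, while C5-N6 has made 5% of its change in bond order.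

Where on the path does this structure lie? The saddle point is early, and the two forming bonds have made 15% of their change in bond order on average at the transition state.

Which partner gives electrons? In the calculation, partner A has given up 0.26 e of charge at the transition state, and partner B has taken up 0.26 e of charge at the transition state.

Energies come next, and they need a convention: unless the sentence names something else, read every energy as electronic energy at ωB97M-V/def2-TZVP on geometries from B3LYP-D3(BJ)/def2-SVP in the gas phase and every barrier as measured from the separated molecules. For the two possible directions of electron flow, the gap from the HOMO of partner B to the LUMO of partner A at B3LYP-D3(BJ)/def2-SVP, 7.9 eV, is larger than the gap from the HOMO of partner A to the LUMO of partner B at B3LYP-D3(BJ)/def2-SVP, 3.7 eV.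

What does the bending cost? The electronic distortion energy of partner A at B3LYP-D3(BJ)/def2-SVP in the gas phase, 2.8 kcal/mol, is smaller than that of partner B, 6.8 kcal/mol. Against that cost stands an electronic interaction energy of -19.5 kcal/mol between the two distorted partners at the transition state at B3LYP-D3(BJ)/def2-SVP in the gas phase.

How high is the step? The computed profile has a barrier that comes to -5.5 kcal/mol in electronic energy above the separated molecules at ωB97M-V/def2-TZVP//B3LYP-D3(BJ)/def2-SVP in the gas phase. For the same saddle point it also has a barrier that comes to 3.1 kcal/mol in electronic energy above the complex of the two partners at ωB97M-V/def2-TZVP//B3LYP-D3(BJ)/def2-SVP in the gas phase. The separated molecules first bind to a complex that lies 8.6 kcal/mol below them; the saddle point lies above that complex and below the separated molecules: hence the minus sign.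

And where does the step end? It ends with a reaction energy of -70.5 kcal/mol in electronic energy between the separate, relaxed molecules of the two sides at ωB97M-V/def2-TZVP//B3LYP-D3(BJ)/def2-SVP in the gas phase.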